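The forecaster thought of the five-membered ring at once.

The step as drawn is `O=[c:3]1[o:4][c:1](-c2ccc(-c3ccccc3)s2)[n:9][s:2]1>>O=[C:3]=[O:4].c1ccc(-c2ccc([C:1]#[N+:9][S-:2])s2)cc1`.

The step drawn here, read from left to right, is a loss of carbon dioxide from a 1,3,4-oxathiazol-2-one to a nitrile sulfide.

The ring of the reactant holds two carbons, C1 and C3, and three heteroatoms, N9, S2 and O4. C3 carries the exocyclic oxygen and stands between S2 and O4. C1 stands between O4 and N9 and bears a thiophene. That thiophene is joined through a carbon next to its sulfur, and the other carbon next to its sulfur bears a phenyl group. Two ring bonds break, C1-O4 and S2-C3. C3 and O4 leave with the exocyclic oxygen as carbon dioxide. C1, N9 and S2 stay joined in a row on the thiophene.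

What should the two breaking bonds look like at the saddle point? The forecaster reasoned that loosening S2-C3 should cost little at a carbonyl-like carbon. It reasoned that the developing linear carbon dioxide should assist that motion. The forecaster expected C1-O4 to start out shorter, with partial ester character. Both bonds were expected to lengthen, with C1-O4 stretched somewhat more than S2-C3.

How high should the barrier be? The forecaster reasoned that the biaryl substituent on C1 should conjugate with the developing fragment and lower the barrier somewhat. It judged that the step should stay demanding all the same.

Where should the saddle point sit? The forecaster judged the nitrile sulfide to be a high-energy species. It reasoned that the products should gain only modest electronic stabilisation. It reasoned that the ring should give up its delocalisation before the fragments part. It expected a saddle point in a central position, neither clearly early nor clearly late.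

Now to the optimised geometry, one breaking bond at a time. The path opens with C1-O4 at 1.37 Å at the reactant end of the path. Next on the path comes C1-O4 at 2.04 Å at the transition state. The forecast of 1.95 Å for C1-O4 is 0.09 Å shorter than the calculated value and counts as a hit.

The other breaking bond starts from S2-C3 at 1.79 Å at the reactant end of the path. The path then reaches S2-C3 at 2.19 Å at the transition state. On that distance, the forecast of 2.25 Å for S2-C3 is 0.06 Å longer than the calculated value and counts as a hit.

Lengths are one measure of the motion, and bond orders are another. Charges are IAO charges and bond orders are Wiberg bond orders in the IAO basis, at B3LYP-D3(BJ)/def2-SVP.

How far has each bond come? The bond order of C1-O4 at the transition state, 0.27, is smaller than that of S2-C3, 0.53. Inside the two departing fragments, the calculation has a C1-N9 bond order of 2.19 at the transition state and a C3-O4 bond order of 1.54. C1-O4 stands at 74% of its change in bond order, while S2-C3 stands at 49% of its change in bond order. The two breaking bonds have made 62% of their change in bond order on average, with a synchronicity of 0.80 at the transition state. The path has a single stage, and along the path C1-O4 changes before S2-C3. As for the position of the saddle point, the blind forecast that the transition state would be central does not hold: the saddle point is late.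

What happens to the charges on the ring atoms? On sulfur, the path opens with a charge of 0.35 e on S2 at the reactant end of the path and reaches a charge of 0.11 e on S2 at the transition state. On the carbon that ends up in carbon dioxide, it opens with a charge of 0.37 e on C3 at the reactant end of the path and reaches a charge of 0.51 e on C3 at the transition state. The ring oxygen starts from a charge of -0.30 e on O4 at the reactant end of the path and comes to a charge of -0.43 e on O4 at the transition state.

What does the step cost, and how high is the climb? Barriers are counted from the reactant at its lowest located minimum; unless something else is named they are given in electronic energy, in the gas phase, at ωB97M-V/def2-TZVP//B3LYP-D3(BJ)/def2-SVP. Between the two ends of the step stands a reaction energy in electronic energy between the separate, relaxed molecules of the two sides at ωB97M-V/def2-TZVP//B3LYP-D3(BJ)/def2-SVP in the gas phase that comes to 22.1 kcal/mol.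

Does a surrounding medium move the climb? Going from the gas phase to the SMD (solvation model based on density) continuum model of toluene at B3LYP-D3(BJ)/def2-SVP, in electronic energy, moves the barrier, counted from the reactant at its lowest located minimum, by 0.7 kcal/mol, which counts as about the same. Going from the gas phase to the SMD (solvation model based on density) continuum model of acetonitrile at B3LYP-D3(BJ)/def2-SVP, in electronic energy, moves the barrier, counted from the reactant at its lowest located minimum, by 0.9 kcal/mol, which counts as about the same.

And the functional and basis set? The barrier in electronic energy above the reactant at its lowest located minimum in the gas phase, always with the saddle point and the minima on both sides as optimised at B3LYP-D3(BJ)/def2-SVP, comes to 33.7 kcal/mol at B3LYP-D3(BJ)/def2-SVP, 34.3 kcal/mol at B3LYP-D3(BJ)/6-31G(d), 33.2 kcal/mol at B3LYP-D3(BJ)/def2-TZVP, 41.2 kcal/mol at ωB97X-D/def2-TZVP and 41.9 kcal/mol at ωB97M-V/def2-TZVP. The blind forecast of 33.0 kcal/mol for the barrier in electronic energy above the reactant at its lowest located minimum at ωB97M-V/def2-TZVP//B3LYP-D3(BJ)/def2-SVP in the gas phase lies 8.9 kcal/mol under the calculated value.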